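In `COC[NH2+:1][BH3-:4].C/[N:6]=[CH:7]/C1CC1>>COC[NH:1][BH2:4].C[NH:6][CH2:7]C1CC1`, the bonds H1-N6 and H4-C7 have to form, and H1-N1 and B4-H4 have to break. As drawn, from left to right, this step is a transfer of two hydrogens from an amine borane to an imine.

What does the amine borane bring to the reacting atoms? In `[BH3-:4][NH2+:1]COC`, N1 and B4 are joined by a single bond, with a formal plus charge on N1 and a formal minus charge on B4. Each of these atoms has four bonds as drawn. N1 carries H1, one further hydrogen and a methoxymethyl group. B4 carries H4 and two further hydrogens.

What does the imine bring? The neutral molecule `C/[N:6]=[CH:7]/C1CC1` has the double bond C7-N6. N6 bears a methyl group. C7 bears one hydrogen and a cyclopropyl group, a three-membered ring as drawn.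

What is new in the products? C7-N6 drops to a single bond in the amine `C[NH:6][CH2:7]C1CC1`, where N6 now bears the former H1 and C7 now bears the former H4. In `[BH2:4][NH:1]COC`, N1 bears one hydrogen, B4 bears two, and both formal charges are gone.

Gas phase, electronic energies, barriers from the separated molecules; the geometries come from B3LYP-D3(BJ)/def2-SVP. Between B3LYP/def2-SVP and B3LYP-D3(BJ)/def2-SVP this step's barrier moves by -8.4 kcal/mol: from 15.9 kcal/mol to 7.5 kcal/mol. The moves of 122 steps computed alike in its class have the median -7.3 kcal/mol; the middle eight tenths reach from -8.3 kcal/mol to -5.9 kcal/mol: this step lies under the lower end of that span. For a next step computed alike expect the barrier at B3LYP-D3(BJ)/def2-SVP within 1.4 kcal/mol of its barrier at B3LYP/def2-SVP plus the class's median: for eight of ten or more of the counted steps the allowance was enough. Two distances for this step: 8.4 kcal/mol between its barriers at B3LYP/def2-SVP and at B3LYP-D3(BJ)/def2-SVP as they stand, 1.1 kcal/mol once the median is added (8.6 kcal/mol): the latter is within the allowance; that allowance is the span's longer side from the median: a step can lie beyond the end nearer the median and within the allowance. None of the 122 steps counted is this step. This step's barrier is better taken from ωB97M-V/def2-TZVP, which on the same geometries gives 15.1 kcal/mol.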